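Let us begin with what the drawing gives us. On the board stands `O=[C:2]1[CH:3]=[C:1](Cl)[C@H:6]1Br`, a four-membered ring. C2 is the carbonyl carbon. Its neighbours in the ring are C3, which carries one hydrogen, and C6, which carries one hydrogen and the bromine. C3 is double-bonded to C1, and C1, which carries the chlorine, is bonded to C6. Each ring carbon has its own company: an oxygen on C2, a chlorine on C1, a bromine on C6, and a lone hydrogen on C3.

Which bonds have to change? C2-C6 breaks, and that opens the ring. C2-C3 rises to a double bond beside the carbonyl. C1-C6 rises to a double bond too, and C3-C1 drops to a single bond. We are left with an open chain, and C6 is now an alkene carbon with its bromine still on it.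

Here the fork appears. The alkene between C1 and C6 can come out in two forms from the one reactant. The Z-alkene path is `O=[C:2]1[CH:3]=[C:1](Cl)[C@H:6]1Br>>O=[C:2]=[CH:3]/[C:1](Cl)=[CH:6]/Br`. The E-alkene path is `O=[C:2]1[CH:3]=[C:1](Cl)[C@H:6]1Br>>O=[C:2]=[CH:3]/[C:1](Cl)=[CH:6]\Br`. The two paths change the same bonds. Their products differ at C6, where bromine and hydrogen swap places across the alkene.

What should we expect from the structures alone? Here we can follow a forecaster who saw the structures and no numbers. The forecaster reasoned that the whole difference would lie in the sense of the twist at C6. The forecaster pictured the bromine turning inward toward C2 on the E-alkene path. It pictured the bromine turning outward on the Z-alkene path, with the small hydrogen turning inward. The forecaster thought that a halogen with lone pairs would act as a donor of sorts in this opening. The forecaster argued that its filled orbitals would avoid a destabilizing overlap with the developing pi system when turning outward. Inward rotation would force that overlap and would also push a large atom toward C2. The forecaster expected that the Z-alkene path would have the lower barrier. It expected that the carbonyl on C2 would soften the electronic part of the preference. The forecaster guessed a size for the gap between the two barriers.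

Barriers are counted from the reactant at its lowest located minimum; unless something else is named they are given in electronic energy, in the gas phase, at ωB97M-V/def2-TZVP//B3LYP-D3(BJ)/def2-SVP. The blind forecast that the Z-alkene path would have the lower barrier holds: the barrier in electronic energy above the reactant at its lowest located minimum at ωB97M-V/def2-TZVP//B3LYP-D3(BJ)/def2-SVP in the gas phase on the Z-alkene path, 25.1 kcal/mol, is lower than that on the E-alkene path, 31.9 kcal/mol. On the size of the gap, the blind forecast of 3.5 kcal/mol for the gap by which the Z-alkene path would lie below the other, both barriers taken in electronic energy above the reactant at its lowest located minimum at ωB97M-V/def2-TZVP//B3LYP-D3(BJ)/def2-SVP in the gas phase, came out 3.3 kcal/mol too small. Set side by side, the Z-alkene path is favoured over the E-alkene path, of the paths computed, and the barrier in electronic energy above the reactant at its lowest located minimum at ωB97M-V/def2-TZVP//B3LYP-D3(BJ)/def2-SVP in the gas phase of the Z-alkene path lies 6.8 kcal/mol below that of the E-alkene path.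

We turn to the two saddle points themselves and ask how far each has come. By bond order is meant the Wiberg bond order in the IAO basis, by charge the IAO charge, at B3LYP-D3(BJ)/def2-SVP. On position along the path, the Z-alkene transition state is central, and the E-alkene transition state is late.

Next we look at the two ends of the breaking bond, the carbonyl carbon and the bromine-bearing carbon. On the carbonyl carbon we read 0.41 e on C2 at the Z-alkene transition state, and beside it stands 0.43 e on C2 at the E-alkene transition state. Turning to the other atom, the charge on C6 at the E-alkene transition state, -0.32 e, and that at the Z-alkene transition state, -0.31 e, are about the same.

That leaves the far side of each path, where the ring is gone: `O=C=C/C(Cl)=C/Br` on one path and `O=C=C/C(Cl)=C\Br` on the other. The reaction energy in electronic energy between the separate, relaxed molecules of the two sides at ωB97M-V/def2-TZVP//B3LYP-D3(BJ)/def2-SVP in the gas phase on the E-alkene path, -2.1 kcal/mol, is lower than that on the Z-alkene path, -0.4 kcal/mol.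

One last comparison of the barriers remains. The barrier in electronic energy above the reactant at its lowest located minimum at B3LYP-D3(BJ)/def2-SVP in the gas phase on the E-alkene path, 28.7 kcal/mol, is higher than that on the Z-alkene path, 21.6 kcal/mol.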